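A: Start with the drawing. The reactant is `C=C/C=C\C=C\c1ccc(Br)cc1`, with labels `Brc1ccc(/[CH:8]=[CH:2]/[CH:4]=[CH:1]\[CH:7]=[CH2:6])cc1`. A chain of six carbons carries three double bonds. C8 sits at one end of the chain and bears the bromophenyl ring. C6 is the unsubstituted methylene end. The bromine stands on the ring opposite the chain.

B: And the middle double bond, C1-C4?

A: It is drawn cis, while C2-C8 is drawn trans. The product is `Brc1ccc([C@@H:8]2[CH:2]=[CH:4][CH:1]=[CH:7][CH2:6]2)cc1`, a six-membered ring with two double bonds and the aryl group on the saturated carbon C8.

B: Then list the bonds.

A: C6-C8 forms, and it is the only new bond. C6-C7 drops to a single bond, C1-C4 drops to a single bond, and C2-C8 drops to a single bond. C7-C1 rises to a double bond, and C4-C2 rises to a double bond. Nothing breaks.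

B: What would one say from the structures alone?

A: The forecaster reasoned that the cost would be the conjugation given up and the effort of joining the chain ends, partly repaid by the new bond. It thought the aryl group would stabilise the open triene somewhat and would keep some conjugation on the way over. It expected the bromine to matter only weakly, so the barrier should lie close to that of the plain triene.

B: And the position of the top, and the shape of the path?

A: The forecaster pictured a balanced top, with the bond alternation washed out and both ends moved alike, so it guessed central. It argued that a single new bond within a cyclic shift of double bonds should give a path without an intermediate.

B: Conventions, then the path.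

A: For what comes next, energies are given in electronic energy at B3LYP-D3(BJ)/def2-SVP in the gas phase, unless something else is named, and a barrier is counted from the minimum at the reactant end of the path. Also, the bond orders are of Wiberg's kind, in the IAO basis.

B: Which bond do we watch?

A: C6-C8, the ring-closing contact. At the top of the profile, 46% into the stretch of the path in which the bonds change, the electronic energy at B3LYP-D3(BJ)/def2-SVP in the gas phase stands at 18.8 kcal/mol above the minimum at the reactant end of the path; C6-C8 is 2.28 Å long (bond order 0.40).

B: Where is the saddle point on that scale?

A: In the calculation the transition state lies at 46% of the stretch of the path in which the bonds change. The climb is a barrier in electronic energy above the minimum at the reactant end of the path at B3LYP-D3(BJ)/def2-SVP in the gas phase that comes to 18.8 kcal/mol. A single-point check on the same geometries yields a barrier in electronic energy above the minimum at the reactant end of the path at ωB97M-V/def2-TZVP//B3LYP-D3(BJ)/def2-SVP in the gas phase that comes to 21.3 kcal/mol.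

B: How does the height stand against the estimate from the structures?

A: The blind forecast of 30.0 kcal/mol for the barrier in electronic energy above the minimum at the reactant end of the path at B3LYP-D3(BJ)/def2-SVP in the gas phase was 11.2 kcal/mol too high.

B: Now the far end. Look at C6-C8 again, where the ring is closing up.

A: There, 99% into the stretch of the path in which the bonds change, the electronic energy at B3LYP-D3(BJ)/def2-SVP in the gas phase stands at 5.5 kcal/mol below the minimum at the reactant end of the path; C6-C8 is 1.69 Å long (bond order 0.93).

B: The placement of the saddle point?

A: On that question, the blind forecast that the transition state would be central does not hold: judged by how far the bond changes have come, the transition state is early.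

B: That leaves the course of the path as a whole.

A: As to its shape, the forecast that the path would run in one stage holds: the path runs in one stage.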